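`C[N+:5]([C-:4](c1ccccc1F)[CH:1]=[CH2:2])=[CH2:7]>>C[N:5]1[C:4](c2ccccc2F)=[CH:1][CH2:2][CH2:7]1`

`C[N+:5]([C-:4](c1ccc(Br)cc1)[CH:1]=[CH2:2])=[CH2:7]>>C[N:5]1[C:4](c2ccc(Br)cc2)=[CH:1][CH2:2][CH2:7]1`

The two reactions drawn here belong to one class: read from left to right, each is a 1,5-electrocyclisation of a C-vinyl azomethine ylide.

What stays the same from the 2-fluorophenyl member to the 4-bromophenyl member is the working part of the molecule. In each starting material, N5 carries a formal positive charge, a methyl group and a double bond to the methylene carbon C7. Bonded to N5, C4 carries the formal negative charge, an aryl ring and a vinyl group, whose inner carbon is C1 and whose terminal methylene is C2. The open chain therefore ends in two methylene carbons, C7 and C2. The new C7-C2 bond forms between them, and no bond breaks as drawn. In the same step, C4-C1 rises to a double bond, while N5-C7 and C1-C2 each drop to a single bond. The one group that is changed is the aryl ring on C4: a 2-fluorophenyl group in one member, a 4-bromophenyl group in the other. C4 is not an end of the new bond; it stands next to C1 and two bonds from C2. The fluorine sits on the ring carbon adjacent to the one bonded to C4, the bromine on the ring carbon opposite it. Each product is a five-membered ring holding one nitrogen, with the methyl group on that nitrogen and the aryl ring on a carbon of the ring double bond.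

All barriers here are electronic energies from one level, B3LYP-D3(BJ)/def2-SVP; gaps of 1.0 kcal/mol or less are left uncalled; each structure is the one optimised in the gas phase, with the solvent model added by a single-point calculation; the zero of both barriers is the reactant at its lowest located minimum. In the gas phase, the 2-fluorophenyl member has a barrier of 12.0 kcal/mol and the 4-bromophenyl member one of 10.8 kcal/mol; the gap is 1.2 kcal/mol, and the lower barrier is the 4-bromophenyl member's. For the 2-fluorophenyl member the barrier in a conductor-like polarizable continuum model of acetonitrile is 11.8 kcal/mol, for the 4-bromophenyl member it is 10.8 kcal/mol: 1.0 kcal/mol apart, and so too close to call. Going from the gas phase to the conductor-like model of acetonitrile, the barrier of the 2-fluorophenyl member moves by -0.2 kcal/mol, that of the 4-bromophenyl member by 0.0 kcal/mol; with its sign, as the 4-bromophenyl member's barrier less the 2-fluorophenyl member's, the gap reads -1.2 kcal/mol and then -1.0 kcal/mol: a move of 0.2 kcal/mol. Among 141 counted pairs that 99 reactions of the class form, a single barrier moves by a median of 0.3 kcal/mol, the gap of a pair by a median of 0.3 kcal/mol, signs left aside; eight of ten gaps stay within 0.9 kcal/mol; among the 72 pairs with a called gap in the gas phase the order is the same in the conductor-like model of acetonitrile for 54, the other way round for none and too close to call for 18; the count takes in this pair too. When a further pair of the class is taken up, what the gap is in the gas phase serves as the estimate in the conductor-like model of acetonitrile, and eight of ten stay within 0.9 kcal/mol of that; a barrier's own median move, 0.3 kcal/mol, does not exceed a gap's 0.3 kcal/mol; the 0.9 kcal/mol comes from the spread of the gaps' moves and says nothing of the error of the continuum model. This pair's gap moves by 0.2 kcal/mol, within the allowance of 0.9 kcal/mol; the order of the two is called in the gas phase and too close to call in the conductor-like model of acetonitrile.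

How often such an estimate holds was counted on some computed cases of the class; for further cases it may hold less often.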